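The bonds at stake are named by the labels in `C1[C@H](O1)CSc1nc(-c2occc2)c(C#N)[c:6]([Cl:3])n1.c1(cc[c:4]([O-:5])cc1)F>>Fc1cc[c:4](cc1)[O:5][c:6]1c(C#N)c(-c2occc2)nc(n1)SC[C@@H]1CO1.[Cl-:3]`: C6-O5 forms and C6-Cl3 breaks. In kind, the step is an attack of an anion at an aromatic carbon that bears a halogen.

What surrounds the reacting atoms? C6 is a ring carbon, bonded to Cl3, to a ring nitrogen and to the carbon that bears the cyano group. The same ring holds a second nitrogen, and it carries a furan ring and a sulfur atom; the sulfur is joined through a methylene group to an epoxide. The drawing changes no bond in these groups. On the other side, O5 in the 4-fluorophenoxide carries the negative charge and is bonded to C4, in a ring with fluorine para to that carbon.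

How long are the two reacting bonds at the transition state? Take the bond that has to break: the calculation returns a C6-Cl3 distance of 1.72 Å at the reactant end of the path and C6-Cl3 at 1.74 Å at the saddle. The bond that has to form shows a C6-O5 separation of 2.06 Å at the saddle and C6-O5 at 1.33 Å at the path's end.

Lengths are one measure of a bond, and bond orders are another: GFN2-xTB gave both the charges and the Wiberg bond orders. What do these orders say of the two reacting bonds? The computation yields a C6-O5 bond order of 0.27 at the saddle point and a C6-Cl3 bond order of 0.96.

What of C4-O5, drawn single on both sides of the reaction? That bond stands at a C4-O5 bond order of 1.29.

Which partner gives charge, and which takes it? The 4-fluorophenoxide has given up charge at the transition state, and the substrate has taken up charge at the transition state.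

What is the barrier? Now the energy: barriers count from the complex of both partners, in gas-phase electronic energy, where nothing else is named. Both energies and geometries rest on OrbMol v2, which is a neural network potential. This step comes out with a barrier of 1.6 kcal/mol. The path started from a single starting conformer.

Where do the two sides stand against each other? The calculation returns a reaction energy of -30.0 kcal/mol, from start to end of the path, with the products still together as one complex. The potential approximates ωB97M-V in def2-TZVPD. The energy of the saddle point was lowered by three tenths of a kcal/mol, to agree with DFT on like steps.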